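Notes to self on the double hydrogen transfer `[CH2:4]=[CH2:3].[H]/N=[NH+:10]/[CH:9]=[C-:8]\[H]>>[CH3:3][CH3:4].[H]/N=[N:10]/[C:9]#[CH:8]`.

Start with what sits where. The acceptor is plain ethene, `[CH2:4]=[CH2:3]`: two methylene ends, C3 and C4, joined by a double bond and carrying nothing else. The donor is `[H]/N=[NH+:10]/[CH:9]=[C-:8]\[H]`. Its N10 bears the formal positive charge and the hydrogen H10, and it is double-bonded to a further nitrogen that has a hydrogen of its own. N10 is attached to C9, which carries H9. C9 is double-bonded to C8, the carbon with the formal negative charge and one hydrogen. The two hydrogens that leave therefore sit on neighbouring atoms, H10 on nitrogen and H9 on carbon, and the two atoms that take them up are neighbours as well.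

The products are `[CH3:3][CH3:4]` and `[H]/N=[N:10]/[C:9]#[CH:8]`. Reading the two sides against each other: C3-H9 forms and C4-H10 forms, while H9-C9 breaks and H10-N10 breaks. C3-C4 drops to a single bond. On the donor side both formal charges are gone and the link between C9 and C8 is drawn triple in the product.

Questions to carry along the path. Where does the transition state lie? How high is it? Do the four bonds to hydrogen change in one go or in separate stages? And at the top, how does the transfer from nitrogen compare with the transfer from carbon?

Conventions, once each: by bond order is meant the Wiberg bond order in the IAO basis, and what follows is electronic energy at B3LYP-D3(BJ)/def2-SVP in the gas phase wherever nothing else is named, with each barrier counted from the complex of the two partners.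

Walking from the reactant end, the thing to watch is each hydrogen between its old and its new partner, H10 between N10 and C4, H9 between C9 and C3. The calculation finds that the transition state lies at 45% of the stretch of the path in which the bonds change. At that place the atoms stand like this: 45% into the stretch of the path in which the bonds change, the electronic energy at B3LYP-D3(BJ)/def2-SVP in the gas phase stands at 33.5 kcal/mol above the complex of the two partners; C3-H9 is 1.53 Å long (bond order 0.29), C4-H10 is 1.34 Å long (0.48), H9-C9 is 1.21 Å long (0.64), H10-N10 is 1.37 Å long (0.40). On the location question, judged by how far the bond changes have come, the transition state is central.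

Now the comparison of the two transfers at the top. For the hydrogen coming off nitrogen, at the transition state, H10-N10 and C4-H10 are about equally far along. For the two old bonds to hydrogen, at the transition state, H9-C9 is less advanced than H10-N10. For the two new ones, at the transition state, C3-H9 is less advanced than C4-H10.

As for stages, along the path the bonds change in one stage.

Past the top, look again at the same four distances, and at what remains of the old bonds to N10 and C9. In the computed path, 74% into the stretch of the path in which the bonds change, the electronic energy at B3LYP-D3(BJ)/def2-SVP in the gas phase stands at 6.1 kcal/mol above the complex of the two partners; C3-H9 is 1.12 Å long (bond order 0.83), C4-H10 is 1.09 Å long (0.87), H9-C9 is 1.66 Å long (0.13), H10-N10 is 1.74 Å long (0.08).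

That leaves the height. The path's own top corresponds to a barrier in electronic energy above the complex of the two partners at B3LYP-D3(BJ)/def2-SVP in the gas phase that comes to 33.5 kcal/mol. A single point on the same geometries yields a barrier in electronic energy above the complex of the two partners at ωB97M-V/def2-TZVP//B3LYP-D3(BJ)/def2-SVP in the gas phase that comes to 41.7 kcal/mol.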